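`C[C@H:7]1[C:9](=[O:8])[CH2:5][CH:3]=[C:6]1c1cccc(C#N)c1>>C/[CH:7]=[C:6](/c1cccc(C#N)c1)[CH:3]=[CH2:5].[C-:9]#[O+:8]`

`C[C@@H:7]1[C:9](=[O:8])[CH2:5][CH:3]=[C:6]1c1ccccc1F>>C/[CH:7]=[C:6](/c1ccccc1F)[CH:3]=[CH2:5].[C-:9]#[O+:8]`

Taken from left to right as drawn, each of the two reactions is a cheletropic loss of carbon monoxide from a cyclic ketone to a diene.

Both reactions start from the same five-membered carbon ring, made up of C7, C9, C5, C3 and C6. In this ring C9 is the ketone carbon and carries O8, C5 is a methylene carbon, C3 and C6 are joined by a double bond, and C7 bears a methyl group. The left-hand side of each reaction is this one cyclic ketone. The right-hand side holds two separate molecules: an open-chain diene with the atoms C7, C6, C3 and C5 in a row, and carbon monoxide, made up of C9 and O8.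

The same bonds change in both reactions. C7-C9 breaks and C5-C9 breaks, and these are the two ring bonds of C9. C7-C6 rises to a double bond, C3-C5 rises to a double bond, and C6-C3 drops to a single bond. C9-O8 is drawn double on the left-hand side and triple on the right-hand side, where C9 has a formal negative charge and O8 a formal positive charge.

The one group that is changed is the aryl group on C6. It stands on C6 on both sides, directly on an atom whose bonds change. In the 3-cyanophenyl member the cyano group sits at the meta position of the phenyl ring relative to the carbon bonded to C6. In the 2-fluorophenyl member the fluorine atom sits at the ortho position, on the ring carbon next to the one bonded to C6.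

A reaction energy is, for both members, the difference between the separate, relaxed molecules of the two sides, left-hand side subtracted from right-hand side; the four numbers rest on the structures optimised at B3LYP-D3(BJ)/def2-SVP; which member has the lower, that is the more negative, reaction energy is said only for differences above 1.0 kcal/mol; gas phase and electronic energy are common to the four reaction energies.

The reaction energies at B3LYP/def2-SVP are 27.3 kcal/mol (the 3-cyanophenyl member) and 28.6 kcal/mol (the 2-fluorophenyl member); the difference comes to 1.3 kcal/mol, and the lower value belongs to the 3-cyanophenyl member.

At B3LYP-D3(BJ)/def2-SVP the reaction energy of the 3-cyanophenyl member is 31.1 kcal/mol and that of the 2-fluorophenyl member 32.5 kcal/mol; the two differ by 1.4 kcal/mol, with the 3-cyanophenyl member the lower.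

The 2-fluorophenyl member's reaction energy less the 3-cyanophenyl member's equals the energy of an exchange on paper, in which the 2-fluorophenyl member's reaction runs forwards and the 3-cyanophenyl member's backwards.

As the level changes, the 3-cyanophenyl member's reaction energy shifts by +3.8 kcal/mol, the 2-fluorophenyl member's by +3.9 kcal/mol; the difference reads +1.3 kcal/mol at B3LYP/def2-SVP and +1.4 kcal/mol at B3LYP-D3(BJ)/def2-SVP and so changes by 0.1 kcal/mol.

The count for this class covers 320 pairs built from 264 reactions: by size, reaction energies shift by 3.9 kcal/mol in the median and differences change by 0.2 kcal/mol; eight in ten differences change by no more than 0.4 kcal/mol; ranking is possible at B3LYP/def2-SVP for 192 pairs: at B3LYP-D3(BJ)/def2-SVP the ranking comes out the same in 178, opposite in none, too close to call in 14; this pair is one of the pairs counted for the class.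

If a pair is a new one of this class, no correction is applied: the difference at B3LYP/def2-SVP is taken over at B3LYP-D3(BJ)/def2-SVP, and eight times out of ten that misses by 0.4 kcal/mol or less; in 178 of the 192 ranked pairs the lower member stays the same; a difference changes by 0.2 kcal/mol in the median, a reaction energy on its own shifts by 3.9 kcal/mol: at least twice as much; the 0.4 kcal/mol reflects how the differences scatter, not how accurate either level is.

The rule, applied to this pair, misses by 0.1 kcal/mol, within the 0.4 kcal/mol allowed; the ranking is the same both times: the 3-cyanophenyl member lies lower at B3LYP/def2-SVP and at B3LYP-D3(BJ)/def2-SVP.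

How often such an estimate holds was counted on some computed cases of the class; for further cases it may hold less often.

The reaction energies are better taken from ωB97M-V/def2-TZVP, which on the same geometries gives +26.1 kcal/mol for the 3-cyanophenyl member and +27.3 kcal/mol for the 2-fluorophenyl member.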